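The bonds to be made in `C=[N:1][CH:7](N)/[C:3](N)=[N:4]\C>>C=[N:1][C:3]1(N)[N:4](C)[CH:7]1N` are C3-N1 and C7-N4, and the bond to be broken is C7-N1. A class means here the same pattern of bonds that form, break or change their order, between the same elements; its members are steps of two public data sets, computed anew.

The reactant is an open chain of neutral atoms, drawn with no ring and no formal charge. Read from one end, a methylene carbon is double-bonded to N1, and N1 is singly bonded to C7. C7 is a saturated carbon that bears one hydrogen and an amino group, and it is joined to C3. C3 bears a second amino group and is double-bonded to N4, and N4 carries a methyl group. The methylene carbon with N1 makes up an imine unit; C3 with its amino group and N4 makes up an amidine unit.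

Reactant and product are isomers. N1 leaves one carbon of the chain for its neighbour: C7-N1 breaks and C3-N1 forms. C7 takes up N4 in the same step, as C7-N4 forms, and C3-N4 drops to a single bond. The double bond from N1 to the methylene carbon and the carbon-carbon bond of the chain stay in place. Both amino groups, the methyl group and the hydrogen on C7 remain on the atoms that hold them in the reactant.

What is new in the product is an aziridine, a ring of three atoms made up of C3, N4 and C7. C3 now bears N1 and its amino group beside its two ring bonds, C7 bears its hydrogen and amino group, and N4 is a ring nitrogen with its methyl group. In the calculation the reacting atoms C3, N1, C7 and N4 form a ring of four atoms at the saddle point.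

Both barriers are electronic energies in the gas phase, counted from the minimum at the reactant end of the path, on geometries from B3LYP-D3(BJ)/def2-SVP. -1.1 kcal/mol: by so much this step's barrier moves from B3LYP/def2-SVP, 69.7 kcal/mol, to B3LYP-D3(BJ)/def2-SVP, 68.6 kcal/mol. Over 101 steps of the class, computed alike, that change has a median of -0.6 kcal/mol; its middle eight tenths run from -1.7 kcal/mol to +0.2 kcal/mol: this step lies inside that span. A next step of this class computed alike: its barrier at B3LYP/def2-SVP plus the class's median, give or take 1.1 kcal/mol, is what to expect at B3LYP-D3(BJ)/def2-SVP: it held in eight of ten or more of these steps. On this step itself 69.7 kcal/mol with the median added gives 69.1 kcal/mol, 0.5 kcal/mol from the 68.6 kcal/mol at B3LYP-D3(BJ)/def2-SVP: within that allowance; taken as it is, the barrier at B3LYP/def2-SVP misses that at B3LYP-D3(BJ)/def2-SVP by 1.1 kcal/mol; this step is itself among the 101 steps counted.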